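As drawn, the step is `CO/[CH:2]=[CH:8]/[N:6]=[CH2:4]>>CO[C@@H:2]1[N+:6](=[CH2:4])[CH-:8]1`: a methoxy group and one hydrogen sit on C2, while one hydrogen and N6 sit on the neighbouring C8, and N6 carries the methylene end C4. In this step, as in every member of its class, a carbon-nitrogen bond forms and a carbon-carbon double bond becomes a single bond; the members are steps that start from one molecule, all from a public data set and recomputed here. The sorting looks at the changing bonds and at which of them share an atom, at nothing beyond in the molecule; the members hold up to 10 non-hydrogen atoms.

What is the reactant? It is the open chain `CO/[CH:2]=[CH:8]/[N:6]=[CH2:4]`, with six non-hydrogen atoms and no formal charge. Its two double bonds, C2-C8 and C4-N6, are linked by a single bond from C8 to N6. In the drawing, the methoxy group and N6 stand on opposite sides of C2-C8.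

Which bonds change as drawn? C2 and N6 are both bonded to C8, so a bond between them closes a ring around C8. The new bond is C2-N6, and C2-C8 drops to a single bond. One molecule enters and one leaves, with no atom gained or lost.

What is new in the product? `CO[C@@H:2]1[N+:6](=[CH2:4])[CH-:8]1` is a three-membered ring of C2, C8 and N6, with C4 outside the ring on N6. C2 is now a stereocentre that bears the methoxy group and its hydrogen. N6 bears a formal positive charge, and C8 bears a formal negative charge beside its one hydrogen.

Counted from the minimum at the reactant end of the path: electronic energies, gas phase, geometries from B3LYP-D3(BJ)/def2-SVP throughout.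

At B3LYP/def2-SVP this step's barrier is 56.3 kcal/mol, at B3LYP-D3(BJ)/def2-SVP 56.4 kcal/mol: a move by +0.1 kcal/mol. Its class, 96 steps computed alike, has a median of -0.4 kcal/mol for that change, with eight of ten from -1.3 kcal/mol to +0.4 kcal/mol: this step lies inside that span. A small median move, -0.4 kcal/mol: the allowance is what to mind; for a next step of this class computed alike, add the class's median to its barrier at B3LYP/def2-SVP and allow 0.9 kcal/mol either way for the barrier at B3LYP-D3(BJ)/def2-SVP: eight of ten or more of the counted steps lay inside. If nothing is added, this step's barrier at B3LYP/def2-SVP is 0.1 kcal/mol off the one at B3LYP-D3(BJ)/def2-SVP; the class's median added gives a sum of 55.9 kcal/mol, 0.5 kcal/mol away: within the allowance; for this one step adding the median widens the miss. This step is itself among the 96 steps counted.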